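Start with what hangs on the four reacting carbons of `C[C:7](C)=[CH:1]/[C:4](O)=[CH:6]\O`. C7 carries two methyl groups, C1 carries only a hydrogen, C4 carries a hydroxyl group, and C6 carries a hydroxyl group and a hydrogen. The four carbons make a chain, C7 to C1 to C4 to C6, with double bonds drawn at both ends and a single bond in the middle.

The product `C[C:7]1(C)[CH:1]=[C:4](O)[CH:6]1O` has the two chain ends joined. C7-C6 forms. C7-C1 drops to a single bond, C4-C6 drops to a single bond, and C4-C1 rises to a double bond. The outcome as drawn is a cyclobutene that keeps both hydroxyl groups and both methyl groups. At the saddle point the reacting atoms form a ring of four atoms.

For anyone planning around this ring closure, two things are open. How high is the climb to that saddle point? And how does the number depend on the level that is asked, when the structures are kept as they were optimised?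

A convention comes before any energy: the level is B3LYP-D3(BJ)/def2-SVP in the gas phase and the energies are given in electronic energy, unless something else is named; a barrier is counted from the minimum at the reactant end of the path. The saddle point and the minima on both sides were optimised there, and each other level is a single point on those structures.

On the height of the climb, keeping the structures of the saddle point and of the minima on both sides as B3LYP-D3(BJ)/def2-SVP gave them, the barrier in electronic energy above the minimum at the reactant end of the path in the gas phase is 47.5 kcal/mol at B3LYP-D3(BJ)/def2-SVP, 48.4 kcal/mol at B3LYP/def2-SVP and 51.3 kcal/mol at M06-2X/def2-TZVP.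

The energy change between the two ends of the path gets its own look. The geometry's own level yields a reaction energy of 5.5 kcal/mol in electronic energy between the minima at the two ends of the path at B3LYP-D3(BJ)/def2-SVP in the gas phase. Next stands a reaction energy of 6.0 kcal/mol in electronic energy between the minima at the two ends of the path at B3LYP/def2-SVP//B3LYP-D3(BJ)/def2-SVP in the gas phase. The third level returns a reaction energy of 4.0 kcal/mol in electronic energy between the minima at the two ends of the path at M06-2X/def2-TZVP//B3LYP-D3(BJ)/def2-SVP in the gas phase.

Now the barrier shifts, level by level in that order. To begin, going from B3LYP-D3(BJ)/def2-SVP to B3LYP/def2-SVP//B3LYP-D3(BJ)/def2-SVP, in electronic energy in the gas phase, moves the barrier, counted from the minimum at the reactant end of the path, by 0.9 kcal/mol, which counts as about the same. Then, going from B3LYP-D3(BJ)/def2-SVP to M06-2X/def2-TZVP//B3LYP-D3(BJ)/def2-SVP, in electronic energy in the gas phase, raises the barrier, counted from the minimum at the reactant end of the path, by 3.8 kcal/mol.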